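Start with what is drawn. The first molecule is `[CH:4]#[N+:2][CH2-:6]`. Its C4 carries one hydrogen and a triple bond to the positively charged N2. Its C6 is a methylene end with the negative charge, joined to N2 by a single bond. The second molecule is `COC(=O)O[CH:7]=[C:9](C)C`. Here C7 carries one hydrogen and the oxygen of a carbonate group, while C9 carries two methyl groups and no hydrogen, and the two carbons share a double bond.

Each end of the first molecule can meet either end of that double bond, and this gives a fork. Path 1 is `[CH:4]#[N+:2][CH2-:6].COC(=O)O[CH:7]=[C:9](C)C>>COC(=O)O[C@@H:7]1[CH:4]=[N:2][CH2:6][C:9]1(C)C`, in which C4-C7 and C6-C9 form. Path 2 is `[CH:4]#[N+:2][CH2-:6].COC(=O)O[CH:7]=[C:9](C)C>>COC(=O)O[C@H:7]1[CH2:6][N:2]=[CH:4][C:9]1(C)C`, in which C4-C9 and C6-C7 form. On both paths C7-C9 drops to a single bond. Each product is a five-membered ring with one nitrogen in it. The two rings differ in what stands next to the new carbon-nitrogen double bond: C7 with its carbonate group sits on C4 in path 1, and C9 with its two methyl groups sits on C4 in path 2.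

From these groups the forecaster reasoned, probably mistakenly, that C6 was the nucleophilic end of the dipole and that C4 was the electrophilic end; in the usual picture of this nitrile ylide, the nucleophilic end is C4. It reasoned that the oxygen on C7 would push electron density onto C9 and that C7 could carry positive charge. The forecaster expected that C9 would reach toward C4 and that C7 would then close onto C6. The forecaster argued that C9 would bond to the slender nitrile carbon C4 with less trouble than to the methylene end C6. From the polarity it had assumed, the forecaster judged that pairing C4 with C7 on path 1 would be a mismatch. The forecaster expected that path 2 would have the lower barrier.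

Unless the sentence names something else, read every energy as electronic energy at ωB97M-V/def2-TZVP on geometries from B3LYP-D3(BJ)/def2-SVP in the gas phase and every barrier as measured from the separated molecules. Now the barriers. The blind forecast that path 2 would have the lower barrier does not hold: the barrier in electronic energy above the separated molecules at ωB97M-V/def2-TZVP//B3LYP-D3(BJ)/def2-SVP in the gas phase on path 2, 10.7 kcal/mol, and that on path 1, 11.5 kcal/mol, are about the same.

What do the two transition states look like? A word on the yardstick for progress along a bond: bond orders are Wiberg bond orders in the IAO basis, at B3LYP-D3(BJ)/def2-SVP. In the optimised structure on this side of the fork, C4-C7 at the transition state of path 1, 2.38 Å, is shorter than C6-C9, 2.44 Å. As for progress on that path, C4-C7 and C6-C9 are about equally far along at the transition state of path 1. On the other side of the fork, C6-C7 at the transition state of path 2, 2.44 Å, is longer than C4-C9, 2.37 Å. For the progress there, at the transition state of path 2, C6-C7 and C4-C9 are about equally far along.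

Back to the energies of the two forks. The barrier in electronic energy above the separated molecules at ωB97M-V/def2-TZVP//B3LYP-D3(BJ)/def2-SVP in the gas phase of path 1 and that of path 2 lie 0.8 kcal/mol apart, which counts as about the same. Side by side, path 2 and path 1 lie too close to name a winner.

Where on the way do the two transition states sit? The transition state is early in both paths. Set next to each other, the two paths are about the same in the mean share of their change in bond order that the two forming bonds have made and the synchronicity, all at the transition state.

The products are the place to look for a difference, with their two ring layouts. The reaction energy in electronic energy between the separate, relaxed molecules of the two sides at ωB97M-V/def2-TZVP//B3LYP-D3(BJ)/def2-SVP in the gas phase on path 1, -73.9 kcal/mol, is higher than that on path 2, -75.8 kcal/mol.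

Last come the barriers from the geometry optimisation itself: the barrier in electronic energy above the separated molecules at B3LYP-D3(BJ)/def2-SVP in the gas phase on path 2, 8.0 kcal/mol, and that on path 1, 8.7 kcal/mol, are about the same.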